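Bonds to be made and broken, read off `[BH3-:5][NH3+:6].C/[CH:8]=[N:1]/C>>[BH2:5][NH2:6].C[CH2:8][NH:1]C`: H6-N1 and H5-C8 form, H6-N6 and B5-H5 break. The step drawn here, read from left to right, is a transfer of two hydrogens from an amine borane to an imine. The amine borane is `[BH3-:5][NH3+:6]`. B5 and N6 are joined by a single bond, B5 bears three hydrogens, H5 among them, and N6 bears three hydrogens, H6 among them. As drawn, B5 carries a formal negative charge and N6 a formal positive charge. The imine is `C/[CH:8]=[N:1]/C`. C8 and N1 are joined by a double bond, C8 bears one hydrogen and a methyl group, and N1 bears a methyl group and no hydrogen. Neither atom carries a formal charge as drawn. The two hydrogens that travel start on neighbouring atoms, H6 on N6 and H5 on B5, and they end on neighbouring atoms, the former H6 on N1 and the former H5 on C8. H6 sits on a nitrogen at both ends of the arrow. H5 sits on boron on the left and on carbon on the right. The other four hydrogens on B5 and N6 stay where they are, two on each atom, and so do both methyl groups and the hydrogen already on C8. In the same step C8-N1 drops to a single bond. B5-N6 is drawn single on both sides of the arrow. The imine has become `C[CH2:8][NH:1]C`, in which C8 bears two hydrogens and a methyl group and N1 bears one hydrogen and a methyl group. The amine borane has become `[BH2:5][NH2:6]`, with no formal charges as drawn. B3LYP-D3(BJ)/def2-SVP, gas phase, for energies, geometries and harmonic frequencies alike; in this class two molecules meet at the saddle point, and both barriers count from the separated molecules. Zero-point energy is what a molecule's vibrations keep at absolute zero; a barrier takes in its change from starting point to saddle point. The barrier goes from 5.2 kcal/mol in electronic energy to 4.0 kcal/mol with zero-point energy: by -1.2 kcal/mol. 49 reactions of the class are counted: their median correction is -1.3 kcal/mol, and four of five run from -1.9 kcal/mol to -0.8 kcal/mol. For a further reaction of the class: its electronic barrier less 1.3 kcal/mol, margin 0.6 kcal/mol: enough in at least four of five counted reactions. What the median correction gives here, 3.9 kcal/mol, misses the computed 4.0 kcal/mol by 0.1 kcal/mol: inside the margin. This step's electronic barrier is better taken from ωB97M-V/def2-TZVP, which on the same geometries gives 12.7 kcal/mol.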